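Which bonds have to be made and broken in `O=c1o[c:6](C(F)(F)F)[cH:7][cH:5][cH:9]1.OC[C:3]#[CH:4]>>O=C1O[C@:6]2(C(F)(F)F)[CH:7]=[CH:5][C@H:9]1[C:3](CO)=[CH:4]2`? C9-C3 and C6-C4 are the bonds to be made, and the rest is a shift of bond orders between atoms that stay joined.

As drawn, from left to right, this step is a Diels-Alder reaction of a 2-pyrone with an alkyne.

What does each molecule bring? The first, `O=c1o[c:6](C(F)(F)F)[cH:7][cH:5][cH:9]1`, is a six-membered ring of five carbons and one oxygen. The ring oxygen is bonded to C6 and to the unlabelled carbonyl carbon, and that carbonyl carbon closes the ring to C9. C7 and C5 complete the path between C6 and C9. The second molecule, `OC[C:3]#[CH:4]`, is a three-carbon chain with the triple bond C3-C4 at its end.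

What sits on the reacting atoms? C6 bears the trifluoromethyl group and the ring oxygen, and it has no hydrogen. C9 bears a hydrogen and stands next to the carbonyl carbon. C7 and C5 bear one hydrogen each. On the alkyne, C3 bears the hydroxymethyl group and C4 bears a hydrogen. The new bond C6-C4 therefore joins the ring carbon with the trifluoromethyl group to the alkyne carbon with the hydrogen. The new bond C9-C3 joins the ring carbon next to the carbonyl group to the alkyne carbon with the hydroxymethyl group.

What happens to the remaining bonds? The ring as drawn has double bonds at C7-C6 and C9-C5, with a single bond at C5-C7. C7-C6 drops to a single bond, C9-C5 drops to a single bond, and C5-C7 rises to a double bond. C3-C4, a triple bond in the alkyne, is a double bond in the product.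

What does the product look like? It is `O=C1O[C@:6]2(C(F)(F)F)[CH:7]=[CH:5][C@H:9]1[C:3](CO)=[CH:4]2`, a bicyclic molecule with C6 and C9 as its bridgeheads. Three bridges of two atoms each link them: C7 and C5, C4 and C3, and the ring oxygen with the carbonyl carbon. C6 carries the ring oxygen, the trifluoromethyl group, C7 and C4. C9 carries its hydrogen, the carbonyl carbon, C5 and C3. The hydroxymethyl group stays on C3.

Counted from the complex of the two partners, the energies are electronic, at B3LYP-D3(BJ)/def2-SVP in the gas phase; how far a bond has come is measured by the share made of its change in Wiberg bond order from end to end of the path. This step's barrier is 22.6 kcal/mol and its reaction energy -35.0 kcal/mol. The saddle point has C9-C3 at 2.34 Å (bond order 0.28) and C6-C4 at 2.14 Å (bond order 0.37). At the saddle point the two forming bonds have come 33% of their way on the mean; its class, 157 steps computed alike, has a median of 33%, with eight of ten from 31% to 35%: this step lies inside that span. Cut in two at their median reaction energy, -31.9 kcal/mol, these steps part so: the more downhill half has its saddle points at a median of 32%, the other half at 34%: in this class the bonds have come less far at the saddle points of the more downhill steps; this step is of the more downhill half. Its class beside two others computed alike, in the order of their median reaction energies; each gives that median and the median of how far the bonds have come at the saddle points: 169 steps of the kind a retro-Diels-Alder loss of carbon dioxide from the bicyclic adduct of a 2-pyrone and an alkyne: -53.1 kcal/mol, 39%; this step's own class, 157 steps: -31.9 kcal/mol, 33%; 114 steps of the kind a retro-Diels-Alder loss of an alkene from a bicyclooctadiene to an arene: -5.2 kcal/mol, 51%. In this step's class the bonds have come within 2 points of the class's median in eight of ten or more of the steps: so much to allow for on a next step of the class; less far the more downhill that next step is.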